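On seeing the two structures, the forecaster thought of a ring closure in which both ends of the three-atom unit would meet the vinyl group in a single event. Before that reasoning can be retold, names are needed: partner A is `[O-:9][N+:4]#[C:1]Cl`, which bears C1, N4 and O9, and partner B is `[CH2:2]=[CH:5]C(=O)c1ccco1`, which bears C2 and C5. As drawn, the whole step is `Cl[C:1]#[N+:4][O-:9].O=C(c1ccco1)[CH:5]=[CH2:2]>>O=C(c1ccco1)[C@@H:5]1[O:9][N:4]=[C:1](Cl)[CH2:2]1`. C1-C2 forms and O9-C5 forms, and the product `O=C(c1ccco1)[C@H:5]1[CH2:2][C:1](Cl)=[N:4][O:9]1` holds a ring of five atoms in which C1 bears the chlorine and C5 bears the furoyl group.

What would have to be known to guess a barrier from this alone? The forecaster reasoned that the ketone next to the alkene would pull electron density away and bring the empty orbital of the alkene down. It reasoned that this should make the alkene a good match for the carbon end of the other molecule, which was probably a mistake, since the nucleophilic end of a nitrile oxide is the oxygen. The chlorine was thought to leave both frontier interactions open, so the forecaster expected a climb of moderate height. It assumed that the cost would be mostly entropic, since two molecules are joined.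

What would have to be known to guess the geometry? The forecaster argued that the ketone would polarise the alkene, so that the methylene end should be the more electrophilic terminus. From that it expected the carbon-carbon contact to be tighter at the saddle point than the oxygen-carbon contact. It judged that both contacts would still be long against the final single bonds, and it concluded that the transition state should come early.

Now the checks, one question at a time. Is the stationary point a proper saddle point? The optimised structure has a single imaginary frequency of 334i cm-1, and the reacting atoms form a ring of five atoms, with the ketone's carbonyl group s-cis to the reacting double bond beside it. How does the path run through it? According to the calculation, along the path the bonds change in one stage.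

How long is the carbon-carbon contact there? The computed geometry shows a C1-C2 distance of 2.26 Å at the transition state, against a C1-C2 distance of 1.50 Å at the product end of the path. On this distance, the blind forecast of 2.20 Å for C1-C2 at the transition state was 0.06 Å too short, which counts as a hit. And the contact from oxygen? At the same point the structure has an O9-C5 distance of 2.51 Å, which ends as an O9-C5 distance of 1.46 Å at the product end of the path. The blind forecast of 2.40 Å for O9-C5 at the transition state was 0.11 Å too short, which counts as a hit.

Lengths alone do not tell how much bonding there is, so a measure has to be agreed on: by bond order is meant the Wiberg bond order in the IAO basis, by charge the IAO charge, at B3LYP-D3(BJ)/def2-SVP. With that measure, C1-C2 stands at 25% of its change in bond order at the transition state, and O9-C5 stands at 15% of its change in bond order. The calculation adds that on average the two forming bonds stand at 20% of their change in bond order. Where on the path does the saddle point then lie? The blind forecast that the transition state would be early holds: the saddle point is early.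

The frontier orbitals entered the reasoning too, and they can be looked up. In the calculation, the gap from the HOMO of partner B to the LUMO of partner A at B3LYP-D3(BJ)/def2-SVP, 6.0 eV, is larger than the gap from the HOMO of partner A to the LUMO of partner B at B3LYP-D3(BJ)/def2-SVP, 5.1 eV. How much charge passes between the two molecules? The analysis finds a net charge of 0.01 e on partner A at the transition state and a net charge of -0.01 e on partner B at the transition state.

The energies remain, and a convention has to be fixed before any of them means anything: the level is ωB97M-V/def2-TZVP//B3LYP-D3(BJ)/def2-SVP in the gas phase and the energies are given in free energy (harmonic, 1 atm), unless something else is named; a barrier is counted from the complex of the two partners. What does it take to bend each molecule into its shape at the saddle point? Here the 10.3 kcal/mol of electronic energy to distort partner A, the 1.8 kcal/mol of electronic energy to distort partner B and the electronic interaction energy of -11.5 kcal/mol between them add up to the barrier of 0.6 kcal/mol in electronic energy above the separated molecules at B3LYP-D3(BJ)/def2-SVP in the gas phase. Where does the path end? The product side lies at a -47.5 kcal/mol reaction energy in free energy (harmonic, 1 atm) between the minima at the two ends of the path at ωB97M-V/def2-TZVP//B3LYP-D3(BJ)/def2-SVP in the gas phase. How high is the climb itself? The calculation gives a 13.0 kcal/mol barrier in free energy (harmonic, 1 atm) above the complex of the two partners at ωB97M-V/def2-TZVP//B3LYP-D3(BJ)/def2-SVP in the gas phase. Against this value, the blind forecast of 18.0 kcal/mol for the barrier in free energy (harmonic, 1 atm) above the complex of the two partners at ωB97M-V/def2-TZVP//B3LYP-D3(BJ)/def2-SVP in the gas phase was 5.0 kcal/mol too high.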